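On seeing `O([c:2]1[cH:4][cH:6]c2nc(sc2c1)NC(=O)c1ccc(Cl)cc1)c1ccnc(C(=O)NC)c1.F[C:3](F)F>>C(=O)(c1ccc(Cl)cc1)Nc1sc2C=[C:2]([C@@H:4]([CH:6]c2n1)[C:3](F)(F)F)Oc1cc(C(NC)=O)ncc1`, the forecaster thought of an electrophilic radical attacking the benzo-fused ring at C4. The step is an addition of a small carbon radical to a carbon of a six-membered aromatic ring. What can be read off the drawing? The substrate is a benzothiazole whose six-membered carbocycle carries the aryloxy oxygen on C2. That oxygen links it to a pyridine ring with a methyl amide, and the thiazole ring bears a chlorobenzamide group. C4 is a ring CH next to C2, and C6 is its other ring neighbour. As drawn, one bond forms, C4-C3. In the drawn product C4 bears the trifluoromethyl group, C6 is the radical centre, and C4-C6 and C2-C4 are both single bonds.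

Two things have to be known: how high the barrier stands, and how long C4-C3 is at the saddle point. The forecaster reasoned that the oxygen on C2 would push electron density toward C4. It argued that this should suit the radical. The forecaster concluded that the electronic barrier should be very small. It reasoned that the free energy barrier would come mainly from the entropy lost when two molecules combine into one. The forecaster also argued that the step should be clearly exothermic because a strong carbon-carbon bond forms. An exothermic addition with so small an electronic barrier should have an early transition state. The forming C4-C3 bond should therefore be long there.

What do the energies rest on? Before any of them can be read, the convention has to be fixed: the scale is gas-phase free energy (low modes after Grimme, 1 atm and 298 K), from the isolated molecules. Both geometries and energies are those of a neural network potential named OrbMol v2.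

How high is the climb, then? The addition comes out with a barrier of 15.1 kcal/mol. Right there, the blind guess of 10.0 kcal/mol for the barrier lay 5.1 kcal/mol too low. And the energy of the whole step? Here the computation gives a reaction energy of -10.0 kcal/mol between the separated, relaxed molecules of both sides. A single starting conformer lies behind the barrier.

What becomes of the ring around the attacked carbon? The calculation gives C4-C6 measuring 1.38 Å at the reactant end of the path, beside C2-C4 measuring 1.40 Å at the path's reactant end. Next stand C4-C6 at 1.41 Å at the saddle and C2-C4 at 1.42 Å in the transition state. The third picture has a C4-C6 separation of 1.50 Å at the end of the path and C2-C4 at 1.51 Å at the product end of the path.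

One length remains to be asked about, that of the new bond. The optimised structure of the adduct has C4-C3 at 1.54 Å at the end of the path. The distance in question is C4-C3 at 2.19 Å in the transition structure, and the forecast of 2.32 Å for C4-C3 proved 0.13 Å too long. The potential imitates ωB97M-V in def2-TZVPD. To agree with DFT on like steps, the energy of the separated reactants was raised by four tenths of a kcal/mol.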